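`C/[CH:5]=[CH:4]/[CH:9]=[CH2:3].O=C1N(C2CC2)C(=O)[CH:1]=[CH:7]1`

The question: what does exchanging the group on C5, methyl for fluoro, do to the barrier and the transition state of the addition drawn here?

The methyl member is `C/[CH:5]=[CH:4]/[CH:9]=[CH2:3].O=C1N(C2CC2)C(=O)[CH:1]=[CH:7]1>>C[C@H:5]1[CH:4]=[CH:9][CH2:3][C@@H:7]2C(=O)N(C3CC3)C(=O)[C@H:1]12`. Its diene `[CH2:3]=[CH:9]/[CH:4]=[CH:5]/C` carries the methyl group on the terminal atom C5, while the other end of the diene, C3, is a methylene end. The fluoro member uses the diene `[CH2:3]=[CH:9]/[CH:4]=[CH:5]/F`, with fluorine on that very atom. The partner in both members is `O=C1[CH:7]=[CH:1]C(=O)N1C1CC1`, a cyclic imide with a cyclopropyl group on nitrogen and a carbonyl group beside each of C1 and C7. Two bonds form, C5-C1 and C3-C7, and the reacting atoms make a ring of six atoms, with an exo shape in both members. The group that varies therefore sits directly on an atom that gains a bond.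

The forecaster reasoned that a methyl group on C5 would act as a mild donor and would raise the filled frontier orbital of the diene. That should narrow the gap to the empty orbital of the imide. The forecaster judged that the inductive pull of fluorine would outweigh the donation of its lone pairs and would leave a poorer partner for the imide. The forecaster expected the methyl member to have the lower barrier. It guessed the size of the gap as well.

Barriers are counted from the separated molecules; unless something else is named they are given in electronic energy, in the gas phase, at ωB97M-V/def2-TZVP//B3LYP-D3(BJ)/def2-SVP. On the order of the two members, the blind forecast that the methyl member would have the lower barrier holds: the barrier in electronic energy above the separated molecules at ωB97M-V/def2-TZVP//B3LYP-D3(BJ)/def2-SVP in the gas phase for the fluoro member, 15.6 kcal/mol, is higher than that for the methyl member, 13.3 kcal/mol. The blind forecast of 2.0 kcal/mol for the gap by which the methyl member would lie below the other, both barriers taken in electronic energy above the separated molecules at ωB97M-V/def2-TZVP//B3LYP-D3(BJ)/def2-SVP in the gas phase, came out 0.3 kcal/mol too small, which counts as a hit. In the calculation, with fluorine on C5, the barrier in electronic energy above the separated molecules at ωB97M-V/def2-TZVP//B3LYP-D3(BJ)/def2-SVP in the gas phase of the fluoro member lies 2.3 kcal/mol above that of the methyl member.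

Now the transition states, beginning with the bond at the changed atom: C5-C1 at the transition state of the methyl member, 2.37 Å, is longer than that bond at the transition state of the fluoro member, 2.33 Å. Each member then has its two new bonds to set against one another. For the methyl group, C3-C7 at the transition state of the methyl member, 2.20 Å, is shorter than C5-C1, 2.37 Å. For the fluorine, C5-C1 at the transition state of the fluoro member, 2.33 Å, is longer than C3-C7, 2.23 Å.

By bond order is meant the Wiberg bond order in the IAO basis, at B3LYP-D3(BJ)/def2-SVP. On that measure, the two members are about the same in the mean share of their change in bond order that the two forming bonds have made and the synchronicity, all at the transition state. As for the position on the path, the transition state is early in both members.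

At the end of the step, the reaction energy in electronic energy between the separate, relaxed molecules of the two sides at ωB97M-V/def2-TZVP//B3LYP-D3(BJ)/def2-SVP in the gas phase for the methyl member, -47.7 kcal/mol, is higher than that for the fluoro member, -49.4 kcal/mol. For comparison, the barrier in electronic energy above the separated molecules at B3LYP-D3(BJ)/def2-SVP in the gas phase for the methyl member, 5.9 kcal/mol, is lower than that for the fluoro member, 8.7 kcal/mol.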